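Groups first, in `ClC(Cl)(Cl)[C:7]([O:2][C@@H:1](c1ccc(Br)cc1)[CH:4]=[CH2:5])=[NH:8]>>ClC(Cl)(Cl)[C:7](=[O:2])[NH:8][CH2:5]/[CH:4]=[CH:1]\c1ccc(Br)cc1`. C7 carries the trichloromethyl group and is joined to N8 by a double bond and to O2 by a single bond. C1 carries the bromophenyl group, O2 and the alkene carbon C4, and C5 is the terminal methylene of that alkene. N8-C5 forms, O2-C1 breaks, C7-O2 rises to a double bond, N8-C7 drops to a single bond, C1-C4 rises to a double bond and C4-C5 drops to a single bond. The alkene of the product is drawn cis. As drawn, from left to right, this step is a [3,3]-sigmatropic rearrangement of an allylic imidate to an amide (the Overman type). At the transition state the reacting atoms form a ring of six atoms, in a chair.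

The forecaster reasoned that the trichloromethyl group should pull electron density from C7 and O2, and that this should loosen O2-C1. It expected the bromophenyl group on C1 to stabilise the partial positive character developing there and to lower the barrier somewhat. The forecaster judged that the cis alkene should cost energy in the chair and raise the barrier. For the reaction energy, the forecaster reasoned that exchanging the carbon-nitrogen double bond and carbon-oxygen single bond for a carbon-oxygen double bond and carbon-nitrogen single bond should be strongly favorable. The forecaster thought that moving the alkene into conjugation with the aromatic ring should be strongly favorable too. The cis geometry should take a part of that back.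

Now the height of the climb. What follows is electronic energy at ωB97M-V/def2-TZVP on geometries from B3LYP-D3(BJ)/def2-SVP in the gas phase wherever nothing else is named, with each barrier counted from the reactant at its lowest located minimum. For this saddle point the calculation gives a barrier in electronic energy above the reactant at its lowest located minimum at ωB97M-V/def2-TZVP//B3LYP-D3(BJ)/def2-SVP in the gas phase that comes to 35.1 kcal/mol. The blind forecast of 27.0 kcal/mol for the barrier in electronic energy above the reactant at its lowest located minimum at ωB97M-V/def2-TZVP//B3LYP-D3(BJ)/def2-SVP in the gas phase came out 8.1 kcal/mol too low.

Next, the kinds of energy. Zero-point energy enters first, with a barrier in electronic energy with zero-point energy above the reactant at its lowest located minimum at ωB97M-V/def2-TZVP//B3LYP-D3(BJ)/def2-SVP in the gas phase that comes to 34.2 kcal/mol. The enthalpy of activation is the enthalpy of the transition state minus the enthalpy of the reactant, thermal energy included. Here the calculation has a barrier in enthalpy above the reactant at its lowest located minimum at ωB97M-V/def2-TZVP//B3LYP-D3(BJ)/def2-SVP in the gas phase that comes to 33.7 kcal/mol. Free energy comes in as a barrier in free energy (harmonic, 1 atm) above the reactant at its lowest located minimum at ωB97M-V/def2-TZVP//B3LYP-D3(BJ)/def2-SVP in the gas phase that comes to 36.8 kcal/mol. Treating the low modes differently gives a barrier in free energy (low modes after Grimme, 1 atm) above the reactant at its lowest located minimum at ωB97M-V/def2-TZVP//B3LYP-D3(BJ)/def2-SVP in the gas phase that comes to 35.5 kcal/mol. The other standard state brings a barrier in free energy (harmonic, 1 M) above the reactant at its lowest located minimum at ωB97M-V/def2-TZVP//B3LYP-D3(BJ)/def2-SVP in the gas phase that comes to 36.8 kcal/mol, and beside it a barrier in free energy (low modes after Grimme, 1 M) above the reactant at its lowest located minimum at ωB97M-V/def2-TZVP//B3LYP-D3(BJ)/def2-SVP in the gas phase that comes to 35.5 kcal/mol.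

Where does the count start? The minimum at the reactant end of the path is a starting point of its own, and from it the calculation has a barrier in electronic energy above the minimum at the reactant end of the path at ωB97M-V/def2-TZVP//B3LYP-D3(BJ)/def2-SVP in the gas phase that comes to 34.4 kcal/mol.

Now where the step leads. The path ends at a reaction energy in electronic energy between the minima at the two ends of the path at ωB97M-V/def2-TZVP//B3LYP-D3(BJ)/def2-SVP in the gas phase that comes to -18.9 kcal/mol. Its two minima also carry a reaction energy in electronic energy between the minima at the two ends of the path at B3LYP-D3(BJ)/def2-SVP in the gas phase that comes to -23.1 kcal/mol. The two sides show a reaction energy in electronic energy between the separate, relaxed molecules of the two sides at ωB97M-V/def2-TZVP//B3LYP-D3(BJ)/def2-SVP in the gas phase that comes to -18.1 kcal/mol. The blind forecast of -18.0 kcal/mol for the reaction energy in electronic energy between the separate, relaxed molecules of the two sides at ωB97M-V/def2-TZVP//B3LYP-D3(BJ)/def2-SVP in the gas phase came out 0.1 kcal/mol too high, which counts as a hit.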